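Good morning, everyone; put this reaction on the board and read it with me: `Brc1ccc(/[CH:2]=[CH:7]\[CH2:5][O:3][CH:4]=[CH2:6])cc1>>Brc1ccc([C@@H:2]([CH2:6][CH:4]=[O:3])[CH:7]=[CH2:5])cc1`. What sits on the reacting atoms? Start at C2. It carries a hydrogen and a bromophenyl group, and the bromine stands para to the ring carbon that bears C2. C2 is doubly bonded to C7, and that double bond is drawn cis. C7 carries a hydrogen and is bonded to the methylene carbon C5. C5 is tied to the oxygen O3, and O3 is tied to C4, which is doubly bonded to the terminal methylene carbon C6. You are looking at an open chain of six atoms, C2, C7, C5, O3, C4 and C6, with a double bond at each end: an allyl group and a vinyl group on one ether oxygen.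

Now look across to the product. What has happened to the ends of that chain? C6 is now bonded to C2, and C6-C2 is a new bond. O3-C5 breaks. Where is the oxygen now? On C4 alone: C4-O3 rises to a double bond, which gives an aldehyde group at C4. C6-C4 drops to a single bond, and C6 stands as a methylene link between the aldehyde carbon and C2. At the other end of the chain, C7-C2 drops to a single bond and C5-C7 rises to a double bond, which leaves a terminal vinyl group on C2. Count what you have: one bond forms, one bond breaks, and four bonds change their order, all in the same step. None of the bonds of the bromophenyl group changes. C2 ends up with four different groups: a hydrogen, the bromophenyl group, the vinyl group and the methylene link to the aldehyde. The reacting atoms form a ring of six atoms at the transition state, and its shape is a boat.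

Each number in a solvent rests on single points at the gas-phase geometries, in electronic energy at B3LYP-D3(BJ)/def2-SVP, and is set against the gas phase; the barrier is counted from the minimum at the reactant end of the path; up to 0.5 kcal/mol counts as about the same. For this boat-shaped saddle point the calculation gives a barrier of 33.2 kcal/mol in the gas phase. In acetonitrile the conductor-like model lowers the barrier by 1.3 kcal/mol and SMD lowers it by 0.7 kcal/mol. In toluene the conductor-like model lowers the barrier by 0.6 kcal/mol and SMD lowers it by 0.3 kcal/mol: the second counts as about the same as in the gas phase. Of the two solvents in the conductor-like model, acetonitrile gives the lower barrier, by 0.7 kcal/mol. By charge is meant the IAO charge. The labelled atoms are the five carbons C2, C4, C5, C6 and C7 and the oxygen O3 of the chain as drawn, and at them C6-C2 forms, O3-C5 breaks, C4-O3 rises to a double bond, C5-C7 rises to a double bond, C6-C4 drops to a single bond and C7-C2 drops to a single bond. Signs aside, the labelled atoms bear 0.15 e more charge at the transition state than at the reactant end of the path. In every 100 steps computed alike whose labelled atoms bear over 0.10 e more charge, signs aside, at the transition state, acetonitrile in the conductor-like model lowers the barrier in 64, raises it in 16 and leaves it about the same in 20: this step belongs to the 64 with the lower barrier; in SMD acetonitrile lowers this step's barrier.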